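I start with the bonds in `CS[CH:9]=[C:2]=O.FC(F)(F)c1cccc([CH:7]=[O:3])c1>>CS[C@H:9]1[C:2](=O)[O:3][C@@H:7]1c1cccc(C(F)(F)F)c1`. C9-C7 has to form, and C2-O3 has to form. C9-C2 drops to a single bond. C7-O3 drops to a single bond.

Now I read the atoms off the drawing. C9 carries the sulfur of the methylthio group and one hydrogen. C2 carries the oxygen that stays a carbonyl oxygen in the product. C7 carries one hydrogen and the benzene ring with the trifluoromethyl group. O3 is the aldehyde oxygen. I walk round the new bonds: C9, C2, O3, C7 and back to C9. So the product holds a four-membered ring. I commit to that connectivity and move on.

The step drawn here, read from left to right, is a [2+2] cycloaddition of a ketene with a carbonyl compound to a beta-lactone.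

Next I fix where the geometries come from. The saddle point and the minima on both sides were optimised at B3LYP-D3(BJ)/def2-SVP in gas phase. I keep those geometries. Every other level is a single point on them. I have two other levels, B3LYP-D3(BJ)/def2-TZVP and ωB97X-D/6-311+G(d,p). I take them in that order: a change of basis set alone, then a change of both functional and basis set.

What does each of them do to the barrier? How high is the barrier at each level? And what becomes of the reaction energy? I leave all three open until I reach them.

Energies are given in electronic energy at B3LYP-D3(BJ)/def2-SVP in the gas phase, unless something else is named, and a barrier is counted from the separated molecules.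

I take the shifts now, one level at a time. Set against B3LYP-D3(BJ)/def2-SVP, B3LYP-D3(BJ)/def2-TZVP//B3LYP-D3(BJ)/def2-SVP raises the barrier, counted from the separated molecules, by 2.9 kcal/mol, both in electronic energy in the gas phase. Now the other level. Set against B3LYP-D3(BJ)/def2-SVP, ωB97X-D/6-311+G(d,p)//B3LYP-D3(BJ)/def2-SVP raises the barrier, counted from the separated molecules, by 8.2 kcal/mol, both in electronic energy in the gas phase.

With the shifts written down, I turn to the barriers themselves, in the same order of levels. On the geometries optimised at B3LYP-D3(BJ)/def2-SVP, the saddle point's and those of the minima on both sides, the barrier in electronic energy above the separated molecules in the gas phase comes to 12.4 kcal/mol at B3LYP-D3(BJ)/def2-SVP, 15.3 kcal/mol at B3LYP-D3(BJ)/def2-TZVP and 20.7 kcal/mol at ωB97X-D/6-311+G(d,p).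

That leaves the two sides of the step, and I keep the same order. I begin with a reaction energy in electronic energy between the separate, relaxed molecules of the two sides at B3LYP-D3(BJ)/def2-SVP in the gas phase that comes to -27.9 kcal/mol. Next I write down a reaction energy in electronic energy between the separate, relaxed molecules of the two sides at B3LYP-D3(BJ)/def2-TZVP//B3LYP-D3(BJ)/def2-SVP in the gas phase that comes to -22.1 kcal/mol. I finish with a reaction energy in electronic energy between the separate, relaxed molecules of the two sides at ωB97X-D/6-311+G(d,p)//B3LYP-D3(BJ)/def2-SVP in the gas phase that comes to -29.3 kcal/mol.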